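What changes in this step, atom by atom, and what stands on each side of it?

Take the drawing and its groups: `NC(=O)[C@@H:1]([CH3:8])[O:7][CH:2]=[O:5]>>NC(=O)[CH:1]=[CH2:8].[O:7]=[CH:2][OH:5]`.

As drawn, from left to right, this step is an ester pyrolysis (syn elimination of an acid from a carboxylic or carbonic ester).

On the left stands one molecule, a formate ester of a hydroxy amide. Its C1 carries an amide group, a hydrogen, the methyl carbon C8 and the ester oxygen O7, and it is a stereocentre. C8 holds H8 and two further hydrogens. O7 is joined to the formyl carbon C2, which bears one hydrogen and the carbonyl oxygen O5. On the right stand two molecules, acrylamide and formic acid. H8 passes from C8 to O5: the H8-O5 bond is new, and H8-C8 is gone. C1-O7 is gone as well, and the molecule parts in two there. C8-C1 rises to a double bond, with C8 as a methylene end, and C1 is no stereocentre in acrylamide. In formic acid, O7-C2 rises to a double bond, C2-O5 drops to a single bond, and O5 is the hydroxyl oxygen.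

Each reaction energy is taken between the separate, relaxed molecules of the two sides; both levels are run on one set of geometries, from B3LYP-D3(BJ)/def2-SVP; the comparison is of electronic energies in the gas phase.

For this step the calculation gives a reaction energy of 22.6 kcal/mol at B3LYP-D3(BJ)/def2-SVP and of 16.7 kcal/mol at B3LYP-D3(BJ)/def2-TZVP: a shift of -5.9 kcal/mol.

Over 220 counted steps of this class, the same change of level shifts the reaction energy by -5.3 kcal/mol in the median, by -6.3 kcal/mol to -4.7 kcal/mol in eight of ten; among those counted, this step lies inside that span.

As to a further step of the class, the reaction energy at B3LYP-D3(BJ)/def2-TZVP is estimated as the one at B3LYP-D3(BJ)/def2-SVP less 5.3 kcal/mol, usually to within 1.0 kcal/mol, as far as that span reaches from the median; what the margin covers is the shift's spread among the counted steps, not the error of either level.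

This step by the rule: 22.6 kcal/mol less 5.3 kcal/mol comes to 17.3 kcal/mol; at B3LYP-D3(BJ)/def2-TZVP the calculation gives 16.7 kcal/mol, 0.6 kcal/mol away, inside the margin.

How often such an estimate holds was counted on some computed cases of the class; for further cases it may hold less often.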